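How do I read this step from its structures, and what becomes of its reaction energy?

Start with the groups on the reacting atoms in `CC(=O)c1ccc([C:3]#[N+:7][CH-:2]/[CH:5]=[N:8]/C)cc1>>CC(=O)c1ccc(-[c:3]2[n:8](C)[cH:5][cH:2][n:7]2)cc1`.

The step drawn here, read from left to right, is a ring closure of a C-imidoyl nitrile ylide to an imidazole.

The left side is one open-chain molecule, and its five reacting atoms stand in the order C3, N7, C2, C5, N8. C3, at one end of that chain, carries the para-acetylphenyl group, and N8, at the other end, carries a methyl group. C2 and C5, in the middle of the chain, each bear one hydrogen. As drawn, N7 has a formal positive charge and C2 a formal negative charge, with C3-N7 a triple bond and C5-N8 a double bond.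

The right side is also one molecule, a neutral one, and it holds a five-membered ring with two nitrogen atoms. The formal charges of the left side are gone from this drawing. The two ends of the chain are the atoms that join: C3-N8 forms, and it is the one new bond of the step. The drawing shows no bond gone. Written with alternating double bonds, the ring has a double bond at C3-N7, where the left side has a triple one. In the same writing, C5-N8 drops to a single bond and C2-C5 rises to a double bond.

Each reaction energy is the difference between the reactant and the product, each at its lowest located minimum: what the product side has, less what the reactant side has; throughout this class one molecule becomes another; geometries, harmonic frequencies and energies are all computed at B3LYP-D3(BJ)/def2-SVP in the gas phase. This step's reaction energy is -58.2 kcal/mol in electronic energy and -54.8 kcal/mol with zero-point energy: a correction of +3.4 kcal/mol. Zero-point energy is what vibrations hold even at absolute zero, and the correction is its change from the reactant side to the product side; no molecule is gained or lost here, so the correction reflects stiffer or softer vibrations, not more or fewer of them. For the 17,607 computed steps of whatever class in which one molecule becomes another, the largest with 26 non-hydrogen atoms, 0.0 kcal/mol is the median correction, and from -0.9 kcal/mol to +1.9 kcal/mol lie four in five; so the rule by the count of molecules reads, for a step of no known class: its electronic reaction energy unchanged, with 1.9 kcal/mol as the margin. Narrowed to this class (77 counted steps) the median correction is +3.0 kcal/mol and four in five fall between +2.7 kcal/mol and +3.3 kcal/mol; this step's own correction lies over that range. On a further step of the class the estimate of the reaction energy with zero-point energy is its electronic reaction energy plus 3.0 kcal/mol, with a margin of 0.3 kcal/mol, that range's farthest reach from its median, which covers at least four in five of the counted steps; what the margin covers is the correction's spread, not the error of a reaction energy. This step by the count of molecules: -58.2 kcal/mol unchanged, against -54.8 kcal/mol from the calculation, a gap of 3.4 kcal/mol, outside the count's margin of 1.9 kcal/mol. The class's rule, worked likewise: -58.2 kcal/mol plus 3.0 kcal/mol gives -55.2 kcal/mol, and that lies 0.4 kcal/mol from the computed -54.8 kcal/mol, outside the class's margin of 0.3 kcal/mol; of the two the class's rule lands nearer. B3LYP-D3(BJ)/def2-SVP puts this step's electronic reaction energy too high: on the same geometries ωB97M-V/def2-TZVP gives -67.5 kcal/mol.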